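Take the reaction in front of you, `CC(C)O[C@@H:3]([O:6][CH:2]=[CH2:4])[CH:9]=[CH2:8]>>CC(C)O/[CH:3]=[CH:9]/[CH2:8][CH2:4][CH:2]=[O:6]`: the bond C4-C8 has to form and the bond O6-C3 has to break. What do you see on the left? C3 is one carbon with four different neighbours: a hydrogen, the isopropoxy oxygen, O6 and C9. O6 carries a vinyl group made of C2 and C4, with C4 as its methylene end. C9 belongs to a second vinyl group, with C8 as its methylene end. Now walk along the skeleton from one methylene end to the other: C4, C2, O6, C3, C9, C8. That is a chain of six atoms, with a double bond at each end and the single bond O6-C3 in the middle. Which other bonds must change when C4-C8 forms? C2-O6 rises to a double bond and C3-C9 rises to a double bond, and C4-C2 drops to a single bond and C9-C8 drops to a single bond. All six changes belong to the same step.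

What stands on the right? An open chain: C2 and O6 make an aldehyde group at one end, and C3 and C9 make a double bond at the other, drawn trans, with the isopropoxy group still on C3. C8 and C4 are two methylene groups in a row between them. C3 is a stereocentre on the left and an alkene carbon on the right. The isopropoxy group takes no part: none of its bonds changes. Where is there a ring in all this? Neither drawn structure has one; the ring exists at the saddle point, where the six reacting atoms form a ring of boat shape. How high is the pass to that saddle point?

Each number in a solvent rests on single points at the gas-phase geometries, in electronic energy at B3LYP-D3(BJ)/def2-SVP, and is set against the gas phase; the barrier is counted from the minimum at the reactant end of the path; up to 0.5 kcal/mol counts as about the same. For this step the calculation finds a barrier of 23.5 kcal/mol in the gas phase. Acetonitrile lowers the barrier by 1.2 kcal/mol in the conductor-like model and lowers it by 1.4 kcal/mol in SMD. Toluene lowers the barrier by 0.6 kcal/mol in the conductor-like model and lowers it by 1.0 kcal/mol in SMD. Of the two solvents in the conductor-like model, acetonitrile gives the lower barrier, by 0.6 kcal/mol. Charges are IAO charges. The labelled atoms are C4, C2, O6, C3, C9 and C8, the six atoms of the drawn chain, and at them C4-C8 forms, O6-C3 breaks, C2-O6 and C3-C9 rise to double bonds, and C4-C2 and C9-C8 drop to single bonds. The labelled atoms bear 0.13 e more charge, whatever its sign, at the transition state than at the reactant end of the path. Take 100 steps computed alike whose labelled atoms bear over 0.10 e more charge, signs aside, at the transition state: acetonitrile in the conductor-like model lowers the barrier in 64 of them, leaves it about the same in 20 and raises it in 16; this step is among the 64 with the lower barrier; in SMD acetonitrile lowers this step's barrier.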